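How does this open chain close into two rings, and how high is the climb on the way?

Let us start from the drawing, because a good deal can be read off it. Here is the step as drawn: `FC(F)(F)/[CH:4]=[CH:6]/[CH:8]=[CH:1]/CCCC[CH:2]=[CH2:3]>>FC(F)(F)[C@@H:4]1[CH2:3][C@H:2]2CCCC[C@@H:1]2[CH:8]=[CH:6]1`. C4 carries the trifluoromethyl group and is double-bonded to C6. C8 is double-bonded to C1, and a single bond joins C6 to C8. C1 carries a chain of four methylene groups that runs to C2, and C2 is double-bonded to C3, a methylene end. Two bonds form, C1-C2 and C4-C3. C8-C6 rises to a double bond, while C1-C8, C6-C4 and C2-C3 each drop to a single bond. The product as drawn has two six-membered rings that share one bond, and the trifluoromethyl group sits on a ring carbon next to the remaining double bond. The transition state we follow here is the trans one.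

The step drawn here, read from left to right, is an intramolecular Diels-Alder reaction.

Now consider what a forecaster made of these structures. The forecaster reasoned that the tether would help, and it expected the barrier to stay that of a thermal cycloaddition of two unactivated partners. The forecaster reasoned that the tether would constrain C1 and C2, so it expected C1-C2 to change before C4-C3. The forecaster expected both bonds to form in one stage through a single transition state. The forecaster judged that an unactivated alkene and a deactivated diene would give a central transition state.

Two conventions come in before we follow the path. For the bonds, the charges are IAO charges and the bond orders are of Wiberg's kind, in the IAO basis. What follows is electronic energy at B3LYP-D3(BJ)/def2-SVP in the gas phase, with each barrier counted from the minimum at the reactant end of the path, wherever nothing else is named.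

Where does the transition state lie? The transition state lies at 44% of the stretch of the path in which the bonds change. The blind forecast that the transition state would be central does not hold: the two forming bonds have made 33% of their change in bond order at the transition state, on average: by that measure (under 40% early, over 60% late) it is early; where it lies on the way, in per cent of the stretch, is another measure.

How high is that transition state? The calculation gives a barrier of 20.8 kcal/mol in electronic energy above the minimum at the reactant end of the path at ωB97M-V/def2-TZVP//B3LYP-D3(BJ)/def2-SVP in the gas phase. Next to it stands a barrier of 15.5 kcal/mol in electronic energy above the minimum at the reactant end of the path at B3LYP-D3(BJ)/def2-SVP in the gas phase. The blind forecast of 26.0 kcal/mol for the barrier in electronic energy above the minimum at the reactant end of the path at B3LYP-D3(BJ)/def2-SVP in the gas phase proved 10.5 kcal/mol too high.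

How many stages does the path have? The blind forecast that the path would run in one stage holds: the path runs in one stage.

Do C1-C2 and C4-C3 change one after the other? The forecast that C1-C2 would change before C4-C3 along the path does not hold: along the path C4-C3 and C1-C2 change together.

Trace C1-C2 and C4-C3 along the path, and once 51% of the stretch of the path in which the bonds change lies behind, the electronic energy at B3LYP-D3(BJ)/def2-SVP in the gas phase has come to 14.9 kcal/mol above the minimum at the reactant end of the path; C1-C2 measures 2.23 Å (bond order 0.42), C4-C3 measures 2.20 Å (0.45). Stay with C1-C2 and C4-C3, and once 99% of that stretch lies behind, the energy has come to -29.7 kcal/mol; C1-C2 measures 1.68 Å (bond order 0.93), C4-C3 measures 1.68 Å (0.94).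

From the point at 99% of that stretch the energy has 17.2 kcal/mol yet to fall to the minimum at the product end of the path. The step has a reaction energy that comes to -46.9 kcal/mol in electronic energy between the minima at the two ends of the path at B3LYP-D3(BJ)/def2-SVP in the gas phase.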